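Which bonds change when this alcohol meets this imine, and how high does the energy go?

Start with the drawing: `COC[CH2:8][OH:5].Fc1cc(F)cc([N:4]=[CH2:3])c1>>COC[CH:8]=[O:5].Fc1cc(F)cc([NH:4][CH3:3])c1`. C8 carries the oxygen O5 with its H5, the hydrogen H8 and a methoxymethyl group. In the other partner, C3 is a methylene end double-bonded to N4, and N4 sits on a ring that bears two fluorine atoms. Two bonds form, H8-C3 and H5-N4, and two break, H8-C8 and O5-H5. C8-O5 rises to a double bond and C3-N4 drops to a single bond. As drawn, from left to right, this step is an uncatalysed transfer of two hydrogens from an alcohol to an imine.

From these structures one would expect both hydrogens to move at once through a cyclic arrangement. The forecaster reasoned that the cyclic transition state would have to polarize both partners unaided. It thought the fluorines would make N4 a poorer proton acceptor and C3 a better hydride acceptor, and it judged that these effects would roughly offset. The forecaster reasoned that an unassisted hydride transfer coupled to a proton shift would set the height of the barrier. It reasoned that the light proton would be the easier motion, so that O5-H5 would change before H5-N4. The forecaster judged the overall exchange of bonds to be close to thermoneutral, and it concluded that the transition state should sit near the middle of the path. It expected the path to run through in one continuous stage.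

Now to the calculation, with two conventions for what comes. For the energies, unless something else is named, barriers are counted from the complex of the two partners and given in electronic energy, in the gas phase, at B3LYP-D3(BJ)/def2-SVP. For the bonds, the charges are IAO charges and the bond orders are of Wiberg's kind, in the IAO basis.

H5 and H8 are the atoms to watch: at 1% of the stretch of the path in which the bonds change, the electronic energy at B3LYP-D3(BJ)/def2-SVP in the gas phase is 10.1 kcal/mol above the complex of the two partners, with H8-C3 at 1.91 Å (bond order 0.05), H5-N4 at 1.67 Å (0.13), H8-C8 at 1.11 Å (0.88), O5-H5 at 0.99 Å (0.74).

Where does the transition state lie? The transition state is reached at 47% of the stretch of the path in which the bonds change. The blind forecast that the transition state would be central holds: the four forming and breaking bonds have made 47% of their change in bond order at the transition state, on average: by that measure (under 40% early, over 60% late) it is central; where it lies on the way, in per cent of the stretch, is another measure.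

The climb to that point comes out as a barrier of 32.7 kcal/mol at ωB97M-V/def2-TZVP//B3LYP-D3(BJ)/def2-SVP in the gas phase, in electronic energy, above the complex of the two partners. Along the path itself the climb comes to a barrier of 26.2 kcal/mol at B3LYP-D3(BJ)/def2-SVP in the gas phase, in electronic energy, above the complex of the two partners. The blind forecast of 33.0 kcal/mol for the barrier in electronic energy above the complex of the two partners at B3LYP-D3(BJ)/def2-SVP in the gas phase proved 6.8 kcal/mol too high.

Do the bonds change in one run or one after the other? The blind forecast that the path would run in one stage holds: along the path the bonds change in one stage. The sequence at H5: the forecast that O5-H5 would change before H5-N4 along the path stays open: the calculation does not settle it. For the two bonds at that hydrogen, O5-H5 reaches half of its change at 45% of the stretch of the path in which the bonds change, and H5-N4 reaches half of its change at 45% of that stretch.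

Turn to the former H8 on C3 and the former H5 on N4: at 74% of the stretch of the path in which the bonds change, the electronic energy at B3LYP-D3(BJ)/def2-SVP in the gas phase is 8.4 kcal/mol above the complex of the two partners, with H8-C3 at 1.13 Å (bond order 0.82), H5-N4 at 1.02 Å (0.79), H8-C8 at 1.70 Å (0.12), O5-H5 at 1.59 Å (0.10).

The path goes on beyond the point at 74% of that stretch: the energy there is still 21.3 kcal/mol above the minimum at the product end of the path. The calculation gives a reaction energy of -12.9 kcal/mol at B3LYP-D3(BJ)/def2-SVP in the gas phase, in electronic energy, between the minima at the two ends of the path. At this level and between these minima, the step runs further downhill than the forecaster's guess of close to thermoneutral.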